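`C[C:5]#[N+:10][C-:4](c1ccncc1)[CH:1]=[C:2](C)[CH3:3]>>C/[CH:5]=[N:10]/[C:4](c1ccncc1)=[CH:1]\[C:2](C)=[CH2:3]`

`C[C:5]#[N+:10][C-:4](c1ccco1)[CH:1]=[C:2](C)[CH3:3]>>C/[CH:5]=[N:10]/[C:4](c1ccco1)=[CH:1]\[C:2](C)=[CH2:3]`

Taken from left to right as drawn, each of the two reactions is a [1,6] shift of hydrogen from a methyl group, cis to the dipole on the far carbon of the vinyl group, to the nitrile carbon of a C-vinyl nitrile ylide, giving a 2-azatriene.

One group is swapped between the two reactions: the 4-pyridyl member carries a six-membered ring with one ring nitrogen on C4, bound through the ring carbon opposite that nitrogen, and the 2-furyl member carries a five-membered ring with one ring oxygen on C4, bound through the ring carbon next to that oxygen. On the left-hand side of each reaction stands the nitrile ylide: N10 carries the formal positive charge, C4 the formal negative charge, C5 is the nitrile carbon with its methyl group, and C1 links C4 to C2, which holds two methyl groups, one of them C3 with H3. On the right-hand side stands the azatriene, with both formal charges gone. The H3-C5 bond forms and the H3-C3 bond breaks. C3-C2 rises to a double bond, C1-C4 rises to a double bond, and C2-C1 drops to a single bond. The carbon-nitrogen triple bond of the left-hand side is a double bond on the right-hand side. On both sides the swapped ring stands directly on C4, an atom of C1-C4. N10 lies between C4 and C5, and C1 and C2 lie between C4 and C3.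

The structures of reactants and products were optimised once, at B3LYP-D3(BJ)/def2-SVP, and both levels use them; right-hand side less left-hand side, taken between the reactant and the product, each at its lowest located minimum: that is either member's reaction energy; lower means further towards the negative; at 1.0 kcal/mol or less apart, two reaction energies are too close to call; the reaction energies compared are electronic ones, for the gas phase.

For the reaction energy at B3LYP-D3(BJ)/def2-SVP the calculation returns -17.8 kcal/mol for the 4-pyridyl member and -20.5 kcal/mol for the 2-furyl member; the difference comes to 2.7 kcal/mol, and the lower value belongs to the 2-furyl member.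

The 4-pyridyl member has a reaction energy of -22.4 kcal/mol at ωB97M-V/def2-TZVP, the 2-furyl member one of -25.2 kcal/mol: the 2-furyl member is lower in reaction energy by 2.8 kcal/mol.

The difference, the 2-furyl member's reaction energy less the 4-pyridyl member's, is what a formal exchange would cost or give: the 2-furyl member's reaction forwards together with the 4-pyridyl member's backwards.

Putting ωB97M-V/def2-TZVP in place of B3LYP-D3(BJ)/def2-SVP shifts the 4-pyridyl member's reaction energy by -4.6 kcal/mol and the 2-furyl member's by -4.7 kcal/mol; the difference reads -2.7 kcal/mol at B3LYP-D3(BJ)/def2-SVP and -2.8 kcal/mol at ωB97M-V/def2-TZVP and so changes by 0.1 kcal/mol.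

The count for this class covers 123 pairs built from 113 reactions: a reaction energy shifts by 3.7 kcal/mol in the median, a difference by 0.7 kcal/mol (sizes only); eight in ten differences change by 1.2 kcal/mol at most; of 88 pairs with a lower member at B3LYP-D3(BJ)/def2-SVP, that member is still the lower at ωB97M-V/def2-TZVP in 69, the other one in none, and the call is too close in 19; the pairs counted for the class include this pair.

Given a further pair from this class, carry the difference at B3LYP-D3(BJ)/def2-SVP over unchanged; eight times out of ten the difference at ωB97M-V/def2-TZVP lies within 1.2 kcal/mol of that; in 69 of the 88 ranked pairs the lower member stays the same; one reaction energy alone shifts by 3.7 kcal/mol in the median, at least double the 0.7 kcal/mol of a difference; the accuracy of either level is not what these counts test.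

Held against that rule, this pair's difference changes by 0.1 kcal/mol, within the rule's 1.2 kcal/mol; the 2-furyl member stays the lower member, at B3LYP-D3(BJ)/def2-SVP and at ωB97M-V/def2-TZVP.

How often such an estimate holds was counted on some computed cases of the class; for further cases it may hold less often.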